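Question: for the fragmentation `[H]/[O+]=[C-:7]\[O:6][C:8](C)(O)[CH:4](C)C>>O[CH:7]=[O:6].C[C:8](O)=[C:4](C)C`, what did a forecast made from the structures alone say about the barrier, the changing bonds and the place of the transition state, and what does the calculation say on each item?

The forecaster thought on seeing `[H]/[O+]=[C-:7]\[O:6][C:8](C)(O)[CH:4](C)C` that the charge-separated drawing stood for a singlet carbene at C7 flanked by two oxygen atoms. The forecaster pictured a cyclic array in which the carbene carbon would take H4 from C4 in the same motion that would split the molecule. The forecaster reasoned that the two products should lie a long way below a carbene in energy, and that the transition state would therefore look like the reactant. It was expected to be early, with the hydrogen only partly handed over and the carbon-oxygen bond only starting to stretch. The forecaster argued that the tertiary carbon and the hydroxyl group on C8 should help the process. The forecaster thought that the two oxygen substituents on the carbene carbon would damp its reactivity somewhat, so that the barrier was expected to be moderate.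

As drawn, the bookkeeping is short. H4 sits on C4, which also bears two methyl groups. C4 is bonded to C8, which carries a methyl group, a hydroxyl group and O6. O6 leads on to C7. C7-H4 forms, C4-H4 breaks and C8-O6 breaks. The fragments are `[O:6]=[CH:7]O` and `C[C:4](C)=[C:8](C)O`; in the former O6-C7 rises to a double bond while the drawn double bond from C7 to its other oxygen drops to a single bond, and in the latter C8-C4 rises to a double bond. At the transition state the reacting atoms H4, C4, C8, O6 and C7 make up a ring of five atoms.

Geometry comes before energy. The optimised path starts with C8-O6 measuring 1.48 Å at the reactant end of the path and C4-H4 measuring 1.10 Å. At the saddle point the cleaving bond to oxygen appears as C8-O6 measuring 2.12 Å at the transition state. On this distance, the forecast of 1.75 Å for C8-O6 was 0.37 Å too short. The hydrogen is still close to its old carbon, with C4-H4 measuring 1.19 Å, and the new contact shows C7-H4 measuring 1.73 Å. The forecast of 1.45 Å for C7-H4 was 0.28 Å too short.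

How far has each bond come? A convention is needed for that: by bond order is meant the Wiberg bond order in the IAO basis, by charge the IAO charge, at B3LYP-D3(BJ)/def2-SVP. In these terms C8-O6 has made 66% of its change in bond order at the transition state, whereas C7-H4 has made 26% of its change in bond order and C4-H4 has made 29% of its change in bond order. For the sequence over the whole path, along the path C7-H4 lags behind C8-O6, and along the path C4-H4 and C7-H4 change together. The average is the next figure to read: the three forming and breaking bonds have made 40% of their change in bond order on average at the transition state. As to where the saddle point lies, the blind forecast that the transition state would be early does not hold: the transition state is central.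

Now the energies, under one convention: what follows is electronic energy at ωB97M-V/def2-TZVP on geometries from B3LYP-D3(BJ)/def2-SVP in the gas phase wherever nothing else is named, with each barrier counted from the minimum at the reactant end of the path. The computed path ends with a reaction energy of -26.1 kcal/mol in electronic energy between the minima at the two ends of the path at ωB97M-V/def2-TZVP//B3LYP-D3(BJ)/def2-SVP in the gas phase. For the climb, with the saddle point and the minima on both sides kept as optimised at B3LYP-D3(BJ)/def2-SVP, the barrier in electronic energy above the minimum at the reactant end of the path in the gas phase comes to 19.4 kcal/mol at B3LYP-D3(BJ)/def2-SVP, 28.6 kcal/mol at M06-2X/def2-TZVP and 27.1 kcal/mol at ωB97M-V/def2-TZVP. Against the value of the third method, the blind forecast of 22.0 kcal/mol for the barrier in electronic energy above the minimum at the reactant end of the path at ωB97M-V/def2-TZVP//B3LYP-D3(BJ)/def2-SVP in the gas phase was 5.1 kcal/mol too low.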